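`C[C:9]#[N+:2][C-:8](C)C.C[N:6]=[CH2:4]`

Two bonds have to be made, C9-C4 and C8-N6, in `C[C:9]#[N+:2][C-:8](C)C.C[N:6]=[CH2:4]>>C[C:9]1=[N:2][C:8](C)(C)[N:6](C)[CH2:4]1`. As drawn, from left to right, this step is a 1,3-dipolar cycloaddition of a nitrile ylide to an imine. No bond has to break outright, though C4-N6 drops to a single bond and C9-N2 drops from a triple to a double bond.

Take nothing on trust here, and start with what the drawing itself shows. In the nitrile ylide `C[C:9]#[N+:2][C-:8](C)C`, N2 carries the formal positive charge and stands between C9 and C8. C8 carries the formal negative charge and two methyl groups, while C9 carries one methyl group. In the imine `[CH2:4]=[N:6]C`, N6 carries a methyl group and C4 is the methylene end. The labels say which ends meet: C4 goes to C9, and N6 goes to C8.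

The product `C[C:9]1=[N:2][C:8](C)(C)[N:6](C)[CH2:4]1` holds a ring of five atoms. Walk round it from C9: N2, C8, N6, C4, and back to C9. C8 keeps both methyl groups and now sits between N2 and N6, and C4 sits between N6 and C9. The drawing of the product shows no formal charge at all.

Distances and energies lie outside any drawing, and their terms come next. Unless something else is named, an energy here is an electronic energy at B3LYP-D3(BJ)/def2-SVP in the gas phase and a barrier is counted from the complex of the two partners. By bond order is meant the Wiberg bond order in the IAO basis, by charge the IAO charge.

How far apart stand the atoms of C9-C4 and C8-N6 near the opening of the stretch in which those bonds change? At 2% of the stretch of the path in which the bonds change, the electronic energy at B3LYP-D3(BJ)/def2-SVP in the gas phase is 2.7 kcal/mol above the complex of the two partners, with C9-C4 at 2.67 Å (bond order 0.10), C8-N6 at 2.83 Å (0.05).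

Trust in a profile needs its summit located. Where does the transition state lie? The transition state comes at 38% of the stretch of the path in which the bonds change. Early or late, and by which measure? Early or late is judged here by the bond orders: on average the two forming bonds have come 22% of their way at the transition state (early under 40%, late over 60%), which makes it early; the place on the way, in per cent of the stretch, is a second measure.

How high is the barrier, and what does a second method give? The calculation finds a barrier that comes to 5.5 kcal/mol in electronic energy above the complex of the two partners at B3LYP-D3(BJ)/def2-SVP in the gas phase. Right beside it stands a barrier that comes to 7.1 kcal/mol in electronic energy above the complex of the two partners at ωB97M-V/def2-TZVP//B3LYP-D3(BJ)/def2-SVP in the gas phase. The path runs in one stage.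

Back to the two new bonds, C9-C4 and C8-N6. What do C9-C4 and C8-N6 measure near the close of that stretch? At 97% of the stretch of the path in which the bonds change, the electronic energy at B3LYP-D3(BJ)/def2-SVP in the gas phase is 42.5 kcal/mol below the complex of the two partners, with C9-C4 at 1.56 Å (bond order 0.97), C8-N6 at 1.72 Å (0.85). The point at 97% of that stretch is not the path's end: its energy stands 15.9 kcal/mol above the minimum at the product end of the path. The step carries a -58.4 kcal/mol reaction energy in electronic energy between the minima at the two ends of the path at B3LYP-D3(BJ)/def2-SVP in the gas phase. For steps of this kind the more reliable ωB97M-V/def2-TZVP puts the reaction energy about 7 kcal/mol lower than B3LYP-D3(BJ)/def2-SVP does, which would make it about -65 kcal/mol for this step.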